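What sits at the reacting atoms? Here is the step as drawn, with its labels: `CC(=O)c1ccc(/[N:3]=[C:8](\C)[O:2][C:5](C)=O)cc1>>CC(=O)c1ccc([N:3]([C:5](C)=O)[C:8](C)=[O:2])cc1`. The step drawn here, read from left to right, is a Mumm rearrangement.

Start at N3, the only nitrogen in the molecule. In the reactant `C[C:5](=O)[O:2]/[C:8](C)=[N:3]/c1ccc(C(C)=O)cc1`, N3 carries a benzene ring, and that six-membered ring has an acetyl group para to N3. N3 is also double-bonded to C8. And what does C8 bear? A methyl group and O2, each joined by a single bond. Now go on from O2: it is single-bonded to C5, and C5 is the carbon of a second acetyl unit, with a methyl group and a doubly bonded oxygen of its own. You can therefore read a chain of four reacting atoms off the drawing: N3, C8, O2, C5.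

What has to change along that chain? The new bond joins its two ends: N3-C5 forms. O2-C5 breaks. C8-O2 rises to a double bond, and C8-N3 drops to a single bond. One bond forms, one breaks, and two change their order.

Which parts stay as they are? The benzene ring, its para acetyl group, the methyl groups on C8 and C5, and the doubly bonded oxygen on C5 all appear unchanged on the right-hand side.

And what is new in the product `CC(=O)c1ccc([N:3]([C:5](C)=O)[C:8](C)=[O:2])cc1`, an imide? N3 now bears the ring, C5 and C8, and C8 now bears O2 as a carbonyl oxygen.

Electronic energies in the gas phase, barriers from the reactant at its lowest located minimum; both levels on geometries from B3LYP-D3(BJ)/def2-SVP. This step's barrier is 18.8 kcal/mol at B3LYP/def2-SVP and 17.8 kcal/mol at B3LYP-D3(BJ)/def2-SVP: it moves by -1.0 kcal/mol. For that change the class's median is -0.9 kcal/mol over 52 steps computed alike; eight of ten lie between -1.8 kcal/mol and +0.3 kcal/mol; this step lies inside that span. For a next step of this class computed alike: add the class's median to the barrier at B3LYP/def2-SVP and allow for 1.2 kcal/mol: in eight of ten or more of these steps the sum lay that near the barrier at B3LYP-D3(BJ)/def2-SVP. On this step itself 18.8 kcal/mol with the median added gives 17.9 kcal/mol, 0.1 kcal/mol from the 17.8 kcal/mol at B3LYP-D3(BJ)/def2-SVP: within that allowance; with nothing added the two barriers lie 1.0 kcal/mol apart; this step is one of the 52 steps counted.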